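On seeing `CS(=O)(=O)[N:8]=[N+:4]=[N-:5].O=C[CH:1]=[CH2:7]>>CS(=O)(=O)[N:8]1[N:4]=[N:5][CH2:7][C@@H:1]1C=O`, the forecaster thought that the three-nitrogen chain on the sulfonyl group would close onto the carbon-carbon double bond. The step drawn here, read from left to right, is a 1,3-dipolar cycloaddition of an azide to an alkene. Partner A is `CS(=O)(=O)[N:8]=[N+:4]=[N-:5]`, which bears N4, N5 and N8, and partner B is `[CH2:7]=[CH:1]C=O`, which bears C1 and C7. The nitrogen atoms run in the order N8, N4, N5, with the sulfonyl group on N8 and with N5 at the free end of the chain. The aldehyde group stands on C1, and C7 is the terminal carbon of the double bond. Two bonds must form, N8-C1 and N5-C7, so a five-membered ring closes.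

The forecaster reasoned that the sulfonyl group would drain electron density from the azide and, mistakenly, that this would leave N5 as its most nucleophilic end, which in an azide is the substituted nitrogen, here N8. It reasoned that the aldehyde group would make the alkene electron-poor too, with C7 as the most electrophilic site. Two electron-poor partners should make only a mediocre frontier-orbital match. The forecaster concluded that the barrier would have to pay for that match, and it guessed a figure for the barrier in electronic energy. On that view of N5, the main interaction was expected to be N5 reaching toward C7. The forecaster argued that N5-C7 should be clearly more advanced than N8-C1, and it expected the shorter distance at the transition state for N5-C7. A bond between a sulfonyl-bearing nitrogen and the carbon carrying the aldehyde should lag. Since the ring would be only partly formed and the pi bonds only partly disrupted, the forecaster judged that the transition state would be central.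

Now the calculation. Unless the sentence names something else, read every energy as electronic energy at ωB97M-V/def2-TZVP on geometries from B3LYP-D3(BJ)/def2-SVP in the gas phase and every barrier as measured from the complex of the two partners. Along the path the bonds change in one stage, and the saddle point between the two minima has a single imaginary frequency of 422i cm-1. There the reacting atoms form a ring of five atoms, and the carbonyl group of the aldehyde is s-trans to the reacting C1-C7 double bond.

How do the frontier orbitals of the two partners line up? Partner A has the HOMO of partner A at -8.2 eV at B3LYP-D3(BJ)/def2-SVP and the LUMO of partner A at -2.1 eV at B3LYP-D3(BJ)/def2-SVP. Partner B has the HOMO of partner B at -7.1 eV at B3LYP-D3(BJ)/def2-SVP and the LUMO of partner B at -2.0 eV at B3LYP-D3(BJ)/def2-SVP. Of the two possible pairings, the gap from the HOMO of partner A to the LUMO of partner B at B3LYP-D3(BJ)/def2-SVP, 6.3 eV, is larger than the gap from the HOMO of partner B to the LUMO of partner A at B3LYP-D3(BJ)/def2-SVP, 5.1 eV.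

How high is the climb from the complex? Keeping the structures of the saddle point and of the minima on both sides as B3LYP-D3(BJ)/def2-SVP gave them, the barrier in electronic energy above the complex of the two partners in the gas phase is 22.2 kcal/mol at B3LYP-D3(BJ)/def2-SVP, 24.4 kcal/mol at M06-2X/6-311+G(d,p), 27.3 kcal/mol at M06-2X/def2-TZVP, 22.3 kcal/mol at PBE0-D3(BJ)/def2-TZVP and 25.7 kcal/mol at ωB97M-V/def2-TZVP. The blind forecast of 20.0 kcal/mol for the barrier in electronic energy above the complex of the two partners at ωB97M-V/def2-TZVP//B3LYP-D3(BJ)/def2-SVP in the gas phase proved 5.7 kcal/mol too low. For the closing of the ring as a whole, the calculation has a reaction energy of -16.5 kcal/mol in electronic energy between the minima at the two ends of the path at ωB97M-V/def2-TZVP//B3LYP-D3(BJ)/def2-SVP in the gas phase.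

And the geometry of the saddle point? The optimised structure has an N8-C1 distance of 2.14 Å at the transition state. The forecast of 2.38 Å for N8-C1 proved 0.24 Å too long. At the terminal nitrogen, the same structure shows an N5-C7 distance of 2.01 Å. The forecast of 2.10 Å for N5-C7 proved 0.09 Å too long, which counts as a hit. Once the ring has closed, the computed structure has an N8-C1 distance of 1.48 Å at the product end of the path and an N5-C7 distance of 1.48 Å.

What remains is the question of how far the electrons have moved at the saddle point. The charges are IAO charges and the bond orders are of Wiberg's kind, in the IAO basis, at B3LYP-D3(BJ)/def2-SVP. The new bonds stand at N8-C1 with a bond order of 0.33 at the transition state and N5-C7 with a bond order of 0.46. The bonds that the partners bring with them show N8-N4 with a bond order of 1.40, C1-C7 with a bond order of 1.44 and N4-N5 with a bond order of 2.09. On the scale from one end of the path to the other, N8-C1 stands at 35% of its change in bond order, and N5-C7 stands at 46% of its change in bond order. The two forming bonds have made 40% of their change in bond order on average, and the structure has a synchronicity of 0.86 at the transition state. The motion across the saddle point divides in its own way: N8-C1 makes up 39% of the stretching of the two forming bonds in the imaginary mode, and N5-C7 makes up 61% of the stretching of the two forming bonds in the imaginary mode. On where the saddle point lies along the path, the blind forecast that the transition state would be central holds: this is a central transition state.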